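Let us put on the board what the forecaster could see, and what it could not. It had the drawn structures, the bonds that change, the level and the medium. It had no number from any calculation. The reactant is `C=[C:7]1CO[C:5](=O)[CH2:6][CH2:9]1`, a six-membered ring that holds an ester group and, on C7, an exocyclic methylene group. The products are `C=[C:7]1CO[C:5]1=O`, a four-membered ring with the same ester group and the same methylene group, and `[CH2:6]=[CH2:9]`. Between the two drawings C6-C5 breaks and C9-C7 breaks. C5-C7 forms, and C6-C9 rises to a double bond. The four reacting atoms C5, C6, C9 and C7 make a ring of four at the saddle point.

Now the reasoning from the structures alone. The forecaster reasoned that the new single bond sits in a four-membered ring, so that the product side should lie above the reactant. It concluded from this that the transition state would be late, with both breaking bonds stretched. On the two breaking bonds, the forecaster mistakenly argued that the methylene group on C7 should spread the developing electron deficiency over an allylic unit; in fact C7 is vinylic, and breaking C9-C7 gives no allylic delocalisation. The forecaster thought that the oxygen atoms next to C5 would help as well, though less than the supposed allylic unit. It therefore expected C9-C7 to be the longer and more broken of the two, with C6-C5 somewhat less stretched. For the barrier, the forecaster judged the four-centre geometry awkward and orbitally disfavoured, and it expected a height to go with that.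

We turn to the calculation, geometry before energy. The saddle point shows lengths of 1.71 Å for C5-C7 and 1.72 Å for C6-C5 and 2.11 Å for C9-C7 at the transition state. For what comes next we need a convention: the charges are IAO charges and the bond orders are of Wiberg's kind, in the IAO basis, at B3LYP-D3(BJ)/def2-SVP on the data set's geometries. On the two breaking bonds we find that the bond order of C6-C5 at the transition state, 0.64, is larger than that of C9-C7, 0.32. In shares of change, C6-C5 has made 33% of its change in bond order at the transition state, and C9-C7 has made 68% of its change in bond order. For the forming bond, C5-C7 has made 66% of its change in bond order. Over the set, the three forming and breaking bonds have made 56% of their change in bond order on average, and the calculation gives a synchronicity of 0.80 at the transition state.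

Now we need energies, and a word on what they are: unless something else is named, an energy here is an electronic energy at B3LYP-D3/TZVP in the gas phase, and a barrier is counted from the reactant as the data set optimised it on its own. The RGD1 data set gives the energies, at B3LYP-D3/TZVP; ours, on the set's geometries, are the bond orders and charges, at B3LYP-D3(BJ)/def2-SVP; the set assigned the saddle point to this reaction with a trained classifier, and it reports no path followed from it at a DFT level. For the climb the calculation gives a 113.6 kcal/mol barrier in electronic energy at B3LYP-D3/TZVP in the gas phase (above the reactant as the data set optimised it on its own). Between the two sides it gives a 39.6 kcal/mol reaction energy in electronic energy at B3LYP-D3/TZVP in the gas phase (between the molecules of the two sides, each as the data set optimised it on its own). For the back reaction it gives a reverse barrier in electronic energy at B3LYP-D3/TZVP in the gas phase (above the separate products, each as the data set optimised it on its own) that comes to 74.0 kcal/mol.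

That leaves the verdicts, item by item. On the bond next to the ester carbon: the blind forecast of 2.15 Å for C6-C5 at the transition state is 0.43 Å longer than the calculated value. On the bond at the allylic carbon: the forecast of 2.30 Å for C9-C7 is 0.19 Å longer than the calculated value. On the look of the saddle point: the blind forecast that the transition state would be late does not hold: the transition state is central. On the barrier: the blind forecast of 68.0 kcal/mol for the barrier in electronic energy at B3LYP-D3/TZVP in the gas phase (above the reactant as the data set optimised it on its own) lies 45.6 kcal/mol under the calculated value.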